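The bonds to be made and broken stand in the labelled reaction `C[Si-:7](C)[S@@H+:8]C1(c2ccc(Cl)cc2)CC1>>C[SiH:7](C)[S:8]C1(c2ccc(Cl)cc2)CC1`: Si7-H8 forms and S8-H8 breaks. As drawn, from left to right, this step is a shift of a hydrogen from sulfur to silicon in the Lewis adduct of a silylene with a single thiol molecule, the second half of the insertion into the S-H bond, computed in the gas phase. The left side is a single molecule, `C[Si-:7](C)[SH+:8]C1(c2ccc(Cl)cc2)CC1`, in which formal charges of opposite sign lie on two bonded atoms: S8 carries the positive charge and Si7 the negative one. The right side is again a single molecule, `C[SiH:7](C)[S:8]C1(c2ccc(Cl)cc2)CC1`, and every atom in it is formally neutral. H8 is the one atom whose bonding partner differs between the two sides. Si7 and S8 are direct neighbours, so H8 changes places between two atoms that are joined to each other. Counting drawn bonds, Si7 has three on the left and four on the right, the new one being Si7-H8. S8 has three on the left and two on the right, the lost one being S8-H8. Two methyl groups sit on Si7. The carbon substituent on S8 is a cyclopropane ring, attached through a ring carbon that also bears a para-chlorophenyl group. For both reaction energies the reactant side's energy is taken off the product side's: a difference between the reactant and the product, each at its lowest located minimum; the geometries, the harmonic frequencies and the energies all come from one level, B3LYP-D3(BJ)/def2-SVP in the gas phase; the class is one in which one molecule becomes another; free energies are for ideal gases at 298.15 K, each species at 1 atm; the entropy term of a correction is minus that temperature times the change of entropy, so a loss of entropy gives it a plus sign. This step has an electronic reaction energy of -53.2 kcal/mol; in free energy it stands at -52.2 kcal/mol: a correction of +1.0 kcal/mol. The entropy term alone comes to +0.5 kcal/mol: as many molecules leave as entered, and what changes is mostly vibration; the remaining +0.5 kcal/mol of the correction comes from zero-point energy and thermal enthalpy. Over 17,607 computed steps of every class in which one molecule becomes another (up to 26 non-hydrogen atoms), the corrections have +0.1 kcal/mol as their median, and four in five of them lie from -1.6 kcal/mol to +3.1 kcal/mol; for any such step of a class not counted here the rule by the count of molecules lets the electronic reaction energy stand as the estimate; margin 3.0 kcal/mol. Counting this class alone, 141 steps give a median correction of +1.3 kcal/mol, four in five between +0.5 kcal/mol and +2.2 kcal/mol; this step's own correction lies inside that range. On a further step of the class the estimate of the reaction energy in free energy is its electronic reaction energy plus 1.3 kcal/mol, with a margin of 0.9 kcal/mol (how far that range reaches from its median: at least four in five of the counted steps stay within that margin); both margins are on the correction between the two kinds of energy, neither on the level's own error; the class's margin, 0.9 kcal/mol, is more than half of its median correction's 1.3 kcal/mol: the class's rule tells the sign of the correction rather than its size. Worked on this step, the rule by the count of molecules keeps -53.2 kcal/mol; the calculation has -52.2 kcal/mol; the two lie 1.0 kcal/mol apart, inside the count's margin of 3.0 kcal/mol. By the class's rule the estimate is -53.2 kcal/mol plus 1.3 kcal/mol, or -51.9 kcal/mol: a gap of 0.3 kcal/mol to the computed -52.2 kcal/mol, inside that rule's margin of 0.9 kcal/mol; here the class's rule comes nearer.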